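In `O=CC[N:8]1CCCC1` the nitrogen N8 carries three carbons and no hydrogen: two of them belong to a five-membered ring, and the third is a methylene carbon that bears the aldehyde group. In `C=C[CH2:7][F:4]` the methylene carbon C7 is bonded to the fluorine F4 and to a vinyl group. The two partners are neutral. The step as drawn is `O=CC[N:8]1CCCC1.C=C[CH2:7][F:4]>>C=C[CH2:7][N+:8]1(CC=O)CCCC1.[F-:4]`. Reading across the arrow, N8-C7 forms and C7-F4 breaks. N8 has four carbon neighbours and a formal positive charge in `C=CC[N+]1(CC=O)CCCC1`, and F4 stands alone as `[F-]`.

The step drawn here, read from left to right, is a Menshutkin reaction (an amine with an alkyl halide).

The forecaster reasoned that fluoride would be a poor leaving group because the carbon-fluorine bond was strong. It reasoned that the allylic position would offset this in part. The forecaster concluded that this balance would fix the height of the barrier. It expected a late transition state because the leaving bond would be strong and the charge separation large. The forecaster pictured the new nitrogen-carbon bond as substantially formed while the carbon-fluorine bond would be stretched but still unbroken. It expected bond formation to run ahead of bond cleavage. The path should run as a single passage through one transition state with no intermediate on the way.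

For the path itself, energies are given in electronic energy at B3LYP-D3(BJ)/ma-def2-SVP (with p functions on hydrogen) in a conductor-like polarizable continuum model of acetonitrile, unless something else is named, and a barrier is counted from the complex of the two partners; the geometries were optimised in that medium too. Throughout, bond orders are Wiberg bond orders in the IAO basis.

Where does the transition state lie? The transition state comes at 49% of the stretch of the path in which the bonds change. For N8, C7 and F4, at 49% of the stretch of the path in which the bonds change the electronic energy at B3LYP-D3(BJ)/ma-def2-SVP (with p functions on hydrogen) in a conductor-like polarizable continuum model of acetonitrile is 17.5 kcal/mol above the complex of the two partners, with N8-C7 at 2.14 Å (bond order 0.36), C7-F4 at 1.97 Å (0.32). The blind forecast that the transition state would be late does not hold: judged by how far the bond changes have come, the transition state is central.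

In the calculation the climb comes out as a barrier of 17.5 kcal/mol in electronic energy above the complex of the two partners at B3LYP-D3(BJ)/ma-def2-SVP (with p functions on hydrogen) in a conductor-like polarizable continuum model of acetonitrile, and beside it stands a barrier of 25.9 kcal/mol in electronic energy above the complex of the two partners at ωB97M-V/def2-TZVP//B3LYP-D3(BJ)/ma-def2-SVP (with p functions on hydrogen) in a conductor-like polarizable continuum model of acetonitrile. On the height of the climb, the blind forecast of 31.0 kcal/mol for the barrier in electronic energy above the complex of the two partners at B3LYP-D3(BJ)/ma-def2-SVP (with p functions on hydrogen) in a conductor-like polarizable continuum model of acetonitrile came out 13.5 kcal/mol too high.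

Each bond can be read on its own. N8-C7 is half changed at 58% of the stretch of the path in which the bonds change, and C7-F4 is half changed at 38% of that stretch. The blind forecast that N8-C7 would change before C7-F4 along the path has the numbers leaning against it: they put C7-F4 ahead, though not by enough on every measure for a firm call. For the shape of the path, the forecast that the path would run in one stage holds: along the path the bonds change in one stage.

Past the saddle point, with C7 again in view, at 95% of the stretch of the path in which the bonds change the electronic energy at B3LYP-D3(BJ)/ma-def2-SVP (with p functions on hydrogen) in a conductor-like polarizable continuum model of acetonitrile is 5.1 kcal/mol above the complex of the two partners, with N8-C7 at 1.69 Å (bond order 0.79), C7-F4 at 2.41 Å (0.05). The point at 95% of that stretch is not the path's end: its energy stands 12.9 kcal/mol above the minimum at the product end of the path. The path as a whole carries a -7.8 kcal/mol reaction energy in electronic energy between the minima at the two ends of the path at B3LYP-D3(BJ)/ma-def2-SVP (with p functions on hydrogen) in a conductor-like polarizable continuum model of acetonitrile.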